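`O=c1o[c:3](C(F)(F)F)[cH:6][cH:7][cH:5]1.C[C:1]#[CH:2]>>C[C:1]1=[CH:2][C@:3]2(C(F)(F)F)OC(=O)[C@H:5]1[CH:7]=[CH:6]2`

`O=c1o[c:3](C(F)(F)F)[cH:6][cH:7][cH:5]1.[CH:1]#[CH:2]>>O=C1O[C@@:3]2(C(F)(F)F)[CH:6]=[CH:7][C@@H:5]1[CH:1]=[CH:2]2`

The two reactions shown share their class: either one, taken from left to right as drawn, is a Diels-Alder reaction of a 2-pyrone with an alkyne.

Both reactions have the same left-hand partner, the pyrone `O=c1[cH:5][cH:7][cH:6][c:3](C(F)(F)F)o1`. In its ring, C3 is bonded to the ring oxygen and bears a trifluoromethyl group; C5 is bonded to the carbonyl carbon. The other left-hand molecule is an alkyne with a triple bond C1-C2: `[CH:2]#[C:1]C` in the methyl member and `[CH:1]#[CH:2]` in the hydrogen member. The right-hand side of each reaction is one molecule, a bridged bicyclic lactone. It has two bonds that the left-hand side lacks, C5-C1 and C3-C2. C1, C2, C3, C6, C7 and C5 now make up a carbocycle, which the ring oxygen and the carbonyl carbon bridge between C3 and C5. No bond is gone. C1-C2 is a double bond on the right-hand side. With the pyrone read in localised bonds, C5-C7 and C6-C3 drop to single bonds and C7-C6 rises to a double bond. The one group changed is the substituent on C1: a methyl group in the methyl member, a hydrogen atom in the hydrogen member. On both sides it sits on C1, itself an atom whose bonds change: an alkyne carbon on the left-hand side, on the right-hand side a ring carbon bonded to C5 and C2.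

Either member's reaction energy is a difference between the separate, relaxed molecules of the two sides: right-hand side less left-hand side; reactants and products keep the structures optimised at B3LYP-D3(BJ)/def2-SVP, at whichever level their energy is computed; neither the kind of energy nor the medium changes: each number is an electronic reaction energy in the gas phase; lower means more negative or less positive, and a lower member is named only where the two differ by more than 1.0 kcal/mol.

For the reaction energy at B3LYP-D3(BJ)/def2-SVP the calculation returns -38.6 kcal/mol for the methyl member and -40.0 kcal/mol for the hydrogen member: a difference of 1.4 kcal/mol, and the hydrogen member lies lower.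

The reaction energies at ωB97M-V/def2-TZVP are -41.4 kcal/mol (the methyl member) and -42.3 kcal/mol (the hydrogen member); with a difference of 0.9 kcal/mol no lower member is named.

The difference, the hydrogen member's reaction energy less the methyl member's, is what a formal exchange would cost or give: the hydrogen member's reaction forwards together with the methyl member's backwards.

As the level changes, the methyl member's reaction energy shifts by -2.8 kcal/mol, the hydrogen member's by -2.3 kcal/mol; the difference reads -1.4 kcal/mol at B3LYP-D3(BJ)/def2-SVP and -0.9 kcal/mol at ωB97M-V/def2-TZVP and so changes by 0.5 kcal/mol.

Within the class (550 counted pairs from 320 reactions), the median shift of a reaction energy is 2.0 kcal/mol in size, the median change of a difference 0.4 kcal/mol; eight in ten differences change by 0.9 kcal/mol or less; of 430 pairs with a lower member at B3LYP-D3(BJ)/def2-SVP, that member is still the lower at ωB97M-V/def2-TZVP in 405, the other one in none, and the call is too close in 25; this pair is one of the pairs counted for the class.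

On a further pair from this class, no correction is applied: the difference at B3LYP-D3(BJ)/def2-SVP is taken over at ωB97M-V/def2-TZVP, and eight times out of ten that misses by 0.9 kcal/mol or less; of the 430 ranked pairs the ranking survives in 405; for a single reaction energy the median shift is 2.0 kcal/mol: at least twice a difference's 0.4 kcal/mol; the counts compare one setting with the other and give no verdict on either level.

For this pair the rule is off by 0.5 kcal/mol, a miss within the 0.9 kcal/mol that covers eight pairs in ten; and a ranking is possible at B3LYP-D3(BJ)/def2-SVP (the hydrogen member lower) but not at ωB97M-V/def2-TZVP.

How often such an estimate holds was counted on some computed cases of the class; for further cases it may hold less often.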